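Bonds to make in `C[C:1]#[N+:3][CH2-:7].CC[C:2]#[C:6]C(=O)OC>>CC[C:2]1=[C:6](C(=O)OC)[C:1](C)=[N:3][CH2:7]1`: C1-C6 and C7-C2. Nothing breaks outright. C6-C2 is triple in the alkyne as drawn and drops to a double bond in the product.

As drawn, from left to right, this step is a 1,3-dipolar cycloaddition of a nitrile ylide to an alkyne.

Left-hand partner, the nitrile ylide: a chain of three heavy atoms, C1, N3 and C7, and the reacting ends are C1 and C7. C1 bears a methyl group and is drawn with a triple bond to N3. N3 stands in the middle, carries the formal plus charge and has no substituent of its own. C7 is a methylene end, with two hydrogens and the formal minus charge.

Right-hand partner, the alkyne: its two carbons bear different groups. C2 bears an ethyl group. C6 bears a methyl ester, joined through the carbonyl carbon of the ester group. Neither alkyne carbon has a hydrogen on it.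

Now the pairing as drawn, worth writing down because both partners have two different ends. C1 is joined to C6, so the methyl-bearing carbon meets the ester-bearing carbon. C7 is joined to C2, so the methylene end meets the ethyl-bearing carbon.

The product is a five-membered ring with one nitrogen in it, and no formal charges are drawn on it. Going round the ring: C7, C2, C6, C1, N3, and back to C7. C6-C2 is now the carbon-carbon double bond of the ring. C1 now has a double bond to N3. C7 is a methylene group between N3 and C2, and it keeps both its hydrogens.

Every substituent stays on the atom that carried it: the methyl group on C1, the ester group on C6, the ethyl group on C2. In the ring, then, the methyl and ester groups stand on neighbouring atoms, and the ethyl group stands next to the methylene group. Every atom of both partners ends up in the product.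

Energies are electronic, at B3LYP-D3(BJ)/def2-SVP in the gas phase, counted from the complex of the two partners; how far a bond has come means the share made of its change in Wiberg bond order between the path's two ends. 8.8 kcal/mol is the barrier, -89.9 kcal/mol the reaction energy. The saddle point in numbers: C1-C6 2.54 Å (bond order 0.13) and C7-C2 2.45 Å (bond order 0.22). There the two forming bonds have come 17% of their way on the mean; in its class, 46 steps computed alike, the median is 16% and eight of ten lie between 14% and 20%: this step lies inside that span. These steps split at their median reaction energy, -91.5 kcal/mol: the more downhill half has its saddle points at a median of 16%, the other half at 17%: in this class the two halves do not part clearly; this step is of the less downhill half. Three classes, computed alike and ordered by their median reaction energies, each with that median and, behind it, the median of how far the bonds have come at its saddle points: this step's class, 46 steps: -91.5 kcal/mol, 16%; a six-electron ring closure of a dienylketene to a cyclohexa-2,4-dienone, 94 steps: -28.2 kcal/mol, 28%; an electrocyclic ring opening of a cyclobutenone to a vinylketene, 632 steps: -1.5 kcal/mol, 59%.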